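The bond to be made in `C[c:6]1o[c:7](O)[cH:8][c:2]1N>>C[C@@:6]12O[C@:7]1(O)[CH:8]=[C:2]2N` is C7-C6, and the bonds to be recast are C7-C8, C2-C8 and C6-C2.

The steps classed with this one are steps that start from one molecule, taken from a public data set and computed anew; they share one pattern of bonds with it: a carbon-carbon bond forms, an aromatic carbon-carbon bond becomes a double bond, two aromatic carbon-carbon bonds become single bonds and two aromatic carbon-oxygen bonds become single bonds. For the class it counts which bonds change and which of them share an atom, nothing else in the molecule; no member has more than 10 non-hydrogen atoms.

What is the starting molecule? It is a furan, a neutral five-membered aromatic ring that runs from the ring oxygen through C6, C2, C8 and C7 back to the oxygen.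

What sits on the ring carbons? C6 bears a methyl group and C7 a hydroxyl group, and both of these carbons are bonded to the ring oxygen. C2 bears an amino group, and C8 bears one hydrogen.

How do the bonds change? C6 and C7 stand on either side of the ring oxygen and are not bonded to each other in the reactant. C7-C6 forms across the ring. C7-C8 drops to a single bond, C6-C2 drops to a single bond, and C2-C8 rises to a double bond.

What is new in the product, a neutral isomer of the furan? A three-membered ring of the oxygen, C6 and C7 shares the new bond with a four-membered ring of C6, C7, C8 and C2. C6 and C7 are now saturated, and each is a stereocentre; C8 and C2 are the two alkene carbons.

Measured from the minimum at the reactant end of the path, the two barriers share one level, B3LYP-D3(BJ)/def2-SVP, which also gave geometries and harmonic frequencies; the gas counts as ideal, 1 atm, 298.15 K; in this class one molecule passes through the saddle point. A free energy of activation holds more than the electronic barrier: the changes in zero-point energy and thermal enthalpy, and the entropy change times minus the temperature. In free energy the barrier of this step reads 77.1 kcal/mol, in electronic energy 79.4 kcal/mol: they differ by the correction, -2.3 kcal/mol. Four in five of 57 counted steps of the class show a correction from -3.5 kcal/mol to -1.8 kcal/mol, median -2.7 kcal/mol; this step's correction lies inside that range. With 2.7 kcal/mol taken off, the electronic barrier met the barrier in free energy within 0.9 kcal/mol in at least four of five counted steps; the same serves for a further step of the class. The rule's answer for this step is 76.7 kcal/mol, the calculated barrier 77.1 kcal/mol; they part by 0.4 kcal/mol: inside the margin.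

How often such an estimate holds was counted on some computed cases of the class; for further cases it may hold less often.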